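`C[CH:3]=[C:9]=O.Fc1cc(F)cc([CH:2]=[O:8])c1`

Both reactions join the same ketene, `C[CH:3]=[C:9]=O`, to an aromatic aldehyde and give a four-membered lactone. In the ketene, C3 bears the methyl group and C9 bears the ketene oxygen; the aldehyde brings C2 and O8. C3-C2 forms and C9-O8 forms, while C3-C9 drops to a single bond and C2-O8 drops to a single bond. The one change is the aryl group on C2, an atom that gains a bond. The halogens stand further off, on the ring: the 3,5-difluorophenyl member, `[O:8]=[CH:2]c1cc(F)cc(F)c1`, has two fluorines meta to the ring carbon that bears C2, and the 2-chlorophenyl member, `O=Cc1ccccc1Cl`, has one chlorine ortho to that carbon.

The forecaster reasoned that the two fluorines would withdraw electron density from the ring by induction. It expected this to make C2 the better acceptor for C3 in the 3,5-difluorophenyl member. The single chlorine should withdraw less in total. To the forecaster, that chlorine beside C2 would add repulsion during ring closure and would twist the aryl ring out of conjugation. The forecaster concluded that the 3,5-difluorophenyl member would have the lower barrier, and it guessed a definite gap between the two.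

Barriers are counted from the separated molecules; unless something else is named they are given in electronic energy, in the gas phase, at ωB97M-V/def2-TZVP//B3LYP-D3(BJ)/def2-SVP. On the direction of the difference, the blind forecast that the 3,5-difluorophenyl member would have the lower barrier does not hold: the barrier in electronic energy above the separated molecules at ωB97M-V/def2-TZVP//B3LYP-D3(BJ)/def2-SVP in the gas phase for the 3,5-difluorophenyl member, 22.7 kcal/mol, is higher than that for the 2-chlorophenyl member, 21.6 kcal/mol. The blind forecast of 1.5 kcal/mol for the gap by which the 3,5-difluorophenyl member would lie below the other, both barriers taken in electronic energy above the separated molecules at ωB97M-V/def2-TZVP//B3LYP-D3(BJ)/def2-SVP in the gas phase, came out 2.6 kcal/mol too large. Between the two members, the barrier in electronic energy above the separated molecules at ωB97M-V/def2-TZVP//B3LYP-D3(BJ)/def2-SVP in the gas phase of the 2-chlorophenyl member lies 1.1 kcal/mol below that of the 3,5-difluorophenyl member.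

For the transition states, by bond order is meant the Wiberg bond order in the IAO basis, by charge the IAO charge, at B3LYP-D3(BJ)/def2-SVP. The aryl group stands on C2, and the two forming bonds of each member come up next. At the transition state of the 3,5-difluorophenyl member, C9-O8 is further along than C3-C2, and at the transition state of the 2-chlorophenyl member, C9-O8 is further along than C3-C2. Set side by side, the two members are about the same in the share of its change in bond order that C3-C2 has made, the share of its change in bond order that C9-O8 has made, the charge on C3, the charge on C9, the charge on C2 and the charge on O8, all at the transition state.

The step ends at the lactones `C[C@H]1C(=O)O[C@@H]1c1cc(F)cc(F)c1` and `C[C@@H]1C(=O)O[C@H]1c1ccccc1Cl`, and the reaction energy in electronic energy between the separate, relaxed molecules of the two sides at ωB97M-V/def2-TZVP//B3LYP-D3(BJ)/def2-SVP in the gas phase for the 2-chlorophenyl member, -34.6 kcal/mol, is lower than that for the 3,5-difluorophenyl member, -32.4 kcal/mol. A second pair of barriers comes from the level of the geometries: the barrier in electronic energy above the separated molecules at B3LYP-D3(BJ)/def2-SVP in the gas phase for the 2-chlorophenyl member, 14.8 kcal/mol, is lower than that for the 3,5-difluorophenyl member, 16.1 kcal/mol.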